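In the nitrone `CC[N+:3](=[CH2:6])[O-:2]`, N3 carries the ethyl group, the formal positive charge and a double bond to the methylene carbon C6, while O2 carries the formal negative charge. In the alkene `N#CC[CH:5]=[CH2:9]`, C5 bears the cyanomethyl group and one hydrogen, and C9 is a methylene end. The nitrone offers O2 and C6 as its two termini, the alkene offers C5 and C9, and these can pair in two ways. In the substituted carbon at oxygen pairing, C6-C9 forms and O2-C5 forms, placing the cyanomethyl group on the ring carbon bonded to O2. In the substituted carbon at carbon pairing, C6-C5 forms and O2-C9 forms, placing that group on the ring carbon bonded to C6. In both pairings, C6-N3 drops to a single bond and C5-C9 drops to a single bond. Either way, a five-membered ring closes, with O2 and N3 adjacent. Each pairing comes in two orientations, named exo and endo, with the same bonds changing in both. The oxygen pairing leads to `CCN1CC[C@H](CC#N)O1` on the exo path and to `CCN1CC[C@@H](CC#N)O1` on the endo path. These are mirror images, and the hand drawn is arbitrary, since each path gives both. Both paths of the carbon pairing lead to `CCN1C[C@@H](CC#N)CO1` as drawn.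

The forecaster reasoned that the more nucleophilic nitrone end O2 would bond to C5 and that C6 would take the terminal C9. The forecaster argued that a meeting of C6 with C5 would push the substituted carbon against C6 and the neighbouring ethyl group, and that this would raise the barrier. The endo orientation should bring the cyanomethyl group close to the ethyl group, and the exo orientation should avoid that contact. The forecaster expected that exo would lie below endo in each pairing. The forecaster judged that the choice of pairing would outweigh the choice of orientation, and that both oxygen paths would lie below both carbon paths.

Unless something else is named, an energy here is an electronic energy at ωB97M-V/def2-TZVP on geometries from B3LYP-D3(BJ)/def2-SVP in the gas phase, and a barrier is counted from the separated molecules. The blind forecast that the barriers would rise in the order the exo substituted carbon at oxygen path, the endo substituted carbon at oxygen path, the exo substituted carbon at carbon path and the endo substituted carbon at carbon path does not hold: in rising order of the barrier in electronic energy above the separated molecules at ωB97M-V/def2-TZVP//B3LYP-D3(BJ)/def2-SVP in the gas phase: the exo substituted carbon at oxygen path, 8.9 kcal/mol; the endo substituted carbon at oxygen path, 11.4 kcal/mol, and the endo substituted carbon at carbon path, 12.0 kcal/mol, about the same; the exo substituted carbon at carbon path, 13.1 kcal/mol.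

How far have the new bonds come at these four transition states? At each of them the reacting atoms form a ring of five atoms, made up of O2, N3, C6, C5 and C9. By bond order is meant the Wiberg bond order in the IAO basis, at B3LYP-D3(BJ)/def2-SVP. The oxygen pairing in its exo form has 2.15 Å for C6-C9 and 2.13 Å for O2-C5 at the transition state of the exo substituted carbon at oxygen path. There, C6-C9 stands at 42% of its change in bond order, and O2-C5 stands at 35% of its change in bond order. Placed on the path as a whole, the transition state of the exo substituted carbon at oxygen path is early. The endo form of this pairing shows 2.14 Å for C6-C9 and 2.13 Å for O2-C5 at the transition state of the endo substituted carbon at oxygen path. Its bond orders give a parallel account: C6-C9 stands at 43% of its change in bond order, and O2-C5 stands at 36% of its change in bond order. For this saddle point, the transition state of the endo substituted carbon at oxygen path is early.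

The carbon pairing joins different atoms. Its exo form comes with 2.18 Å for C6-C5 and 2.09 Å for O2-C9 at the transition state of the exo substituted carbon at carbon path. In this structure, C6-C5 stands at 41% of its change in bond order, and O2-C9 stands at 38% of its change in bond order. Comparing the two new bonds here, at the transition state of the exo substituted carbon at carbon path, C6-C5 and O2-C9 are about equally far along. As for its place on the path, the transition state of the exo substituted carbon at carbon path is early. The endo form of the carbon pairing has 2.14 Å for C6-C5 and 2.08 Å for O2-C9 at the transition state of the endo substituted carbon at carbon path. At this point, C6-C5 stands at 42% of its change in bond order, and O2-C9 stands at 39% of its change in bond order. Placed on its path, the transition state of the endo substituted carbon at carbon path is central.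

What separates the barriers, orientation or pairing? The exo substituted carbon at oxygen path is favoured over the endo substituted carbon at oxygen path, of the paths computed. Between these two, the barrier in electronic energy above the separated molecules at ωB97M-V/def2-TZVP//B3LYP-D3(BJ)/def2-SVP in the gas phase of the endo substituted carbon at oxygen path lies 2.5 kcal/mol above that of the exo substituted carbon at oxygen path. Keeping the exo orientation and changing the pairing, the barrier in electronic energy above the separated molecules at ωB97M-V/def2-TZVP//B3LYP-D3(BJ)/def2-SVP in the gas phase of the exo substituted carbon at carbon path lies 4.2 kcal/mol above that of the exo substituted carbon at oxygen path. Across both changes at once, the barrier in electronic energy above the separated molecules at ωB97M-V/def2-TZVP//B3LYP-D3(BJ)/def2-SVP in the gas phase of the exo substituted carbon at oxygen path lies 3.1 kcal/mol below that of the endo substituted carbon at carbon path.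

Turning to the product side, in rising order of the reaction energy in electronic energy between the separate, relaxed molecules of the two sides at ωB97M-V/def2-TZVP//B3LYP-D3(BJ)/def2-SVP in the gas phase: the endo substituted carbon at oxygen path, -36.4 kcal/mol, and the exo substituted carbon at oxygen path, -36.4 kcal/mol, about the same; the endo substituted carbon at carbon path, -33.7 kcal/mol, and the exo substituted carbon at carbon path, -33.7 kcal/mol, about the same. Does the reaction energy go along with the barrier here?

Among the four paths, in every pair that differs in both, the lower barrier in electronic energy above the separated molecules at ωB97M-V/def2-TZVP//B3LYP-D3(BJ)/def2-SVP in the gas phase goes with the lower reaction energy between the separate, relaxed molecules of the two sides; in two further pairs the barrier differs though the reaction energy does not.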